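Read the two reactants as drawn: `[O:8]=[C:2]1[O:7][C:9](F)=[C:6](Cl)[C:1]1=[O:3]` for the fluoro member and `CC(C)[C:9]1=[C:6](Cl)[C:1](=[O:3])[C:2](=[O:8])[O:7]1` for the isopropyl member. Both are five-membered rings with a chlorine on the ring carbon next to the varied group. C2 and C1 are two carbonyl carbons side by side, with O8 on C2 and O3 on C1. O7 links C2 to C9, C9 is double-bonded to C6, and C6 carries the chlorine and joins C1. The one group that differs sits on C9: fluorine in the fluoro member, an isopropyl group in the other. Both rings lose carbon monoxide in the same way, and for the fluoro member the reaction is `F[C:9]1=[C:6](Cl)[C:1](=[O:3])[C:2](=[O:8])[O:7]1>>[O+:8]#[C-:2].F[C:9](=[O:7])[C:6](Cl)=[C:1]=[O:3]`. O7-C2 and C2-C1 break, and C2 leaves with O8. C2-O8 rises to a triple bond, O7-C9 rises to a double bond, C6-C9 drops to a single bond, and C1-C6 rises to a double bond, leaving a ketene at C1 and a new carbonyl at C9. C9 keeps its neighbours through the step, and its neighbour O7 is one end of a breaking bond.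

From the structures the forecaster reasoned that C9 was the atom to watch. It argued that O7 would push electron density toward C9 as O7-C2 stretched. An isopropyl group was expected to support the carbonyl growing at C9. Fluorine was expected to stabilise the reactant through donation into the double bond, and that donation should be lost as the ring opened. Fluorine should also withdraw from C9 and O7, and O7 would then release C2 with more difficulty. The forecaster concluded that the isopropyl member would have the lower barrier, and it put a figure on how wide the gap would be.

Energies are given in electronic energy at ωB97M-V/def2-TZVP//B3LYP-D3(BJ)/def2-SVP in the gas phase, unless something else is named, and a barrier is counted from the reactant at its lowest located minimum. On the direction of the effect, the blind forecast that the isopropyl member would have the lower barrier does not hold: the barrier in electronic energy above the reactant at its lowest located minimum at ωB97M-V/def2-TZVP//B3LYP-D3(BJ)/def2-SVP in the gas phase for the fluoro member, 16.4 kcal/mol, is lower than that for the isopropyl member, 31.0 kcal/mol. The blind forecast of 3.0 kcal/mol for the gap by which the isopropyl member would lie below the other, both barriers taken in electronic energy above the reactant at its lowest located minimum at ωB97M-V/def2-TZVP//B3LYP-D3(BJ)/def2-SVP in the gas phase, came out 17.6 kcal/mol too large. Set side by side, the barrier in electronic energy above the reactant at its lowest located minimum at ωB97M-V/def2-TZVP//B3LYP-D3(BJ)/def2-SVP in the gas phase of the fluoro member lies 14.6 kcal/mol below that of the isopropyl member. The barrier in electronic energy above the reactant at its lowest located minimum at B3LYP-D3(BJ)/def2-SVP in the gas phase for the isopropyl member, 30.7 kcal/mol, is higher than that for the fluoro member, 17.0 kcal/mol.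

Now the transition states. The bond orders are of Wiberg's kind, in the IAO basis and the charges are IAO charges, at B3LYP-D3(BJ)/def2-SVP. O7 is bonded to C9, the carrier of the changed group. The bond to ask about now is O7-C2. The two members are about the same in the share of its change in bond order that O7-C2 has made and the charge on O7, all at the transition state. Next comes the other bond at C2. Here the share of its change in bond order that C2-C1 has made at the transition state of the isopropyl member, 66%, is larger than that at the transition state of the fluoro member, 50%. At the transition state of the fluoro member, C2-C1 is less advanced than O7-C2.

What about the two atoms of that bond? At one end, the charge on C2 at the transition state of the fluoro member, 0.33 e, is more positive than that at the transition state of the isopropyl member, 0.25 e. At the other end, the charge on C1 at the transition state of the fluoro member, 0.40 e, is more negative than that at the transition state of the isopropyl member, 0.43 e. The transition state is late in both members.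

The step ends in carbon monoxide beside `O=C=C(Cl)C(=O)F` or `CC(C)C(=O)C(Cl)=C=O`, and the reaction energy in electronic energy between the separate, relaxed molecules of the two sides at ωB97M-V/def2-TZVP//B3LYP-D3(BJ)/def2-SVP in the gas phase for the fluoro member, 2.3 kcal/mol, is lower than that for the isopropyl member, 19.0 kcal/mol.

Does the share of its change in bond order made by C2-C1 at the transition state go along with the barrier here?

In this pair the lower barrier in electronic energy above the reactant at its lowest located minimum at ωB97M-V/def2-TZVP//B3LYP-D3(BJ)/def2-SVP in the gas phase goes with the smaller share of its change in bond order that C2-C1 has made at the transition state.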